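Take a look at this step with me: `C1C[CH:6]=[CH:3][CH:5]=[CH:1]C1.N#C[C:8]#[CH:2]>>N#C[C:8]1=[CH:2][C@H:6]2CCC[C@@H:1]1[CH:5]=[CH:3]2`.

Seeing these structures, the forecaster thought that the two new bonds would not form to the same extent.

As drawn, from left to right, this step is a Diels-Alder reaction with an alkyne as the dienophile.

Partner A is `[CH:3]1=[CH:6]CCC[CH:1]=[CH:5]1`, which bears C1, C3, C5 and C6, and partner B is `[CH:2]#[C:8]C#N`, which bears C2 and C8.

What can you read straight off the drawing? Two bonds form, C6-C2 and C1-C8. C6 and C1 stay linked through the three methylene carbons of the old seven-membered ring. Within partner A, C3-C5 rises to a double bond, while C6-C3 and C5-C1 drop to single bonds. In partner B, the triple bond C2-C8 becomes a double bond. The cyano group is attached to C8.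

What would that cyano group do? The forecaster reasoned that it would lower the empty pi orbital of the triple bond. The forecaster expected this orbital to gather on C2, the carbon remote from the group. The forecaster assumed that C1 and C6 would start out equivalent, so any difference would have to come from partner B. So C6-C2 should be the shorter of the two forming bonds, and C1-C8 should stay longer. The forecaster argued that the cyano group would help C8 carry negative character and that this would let C1-C8 remain long.

How high should the barrier be? The forecaster thought that a diene held in its reactive shape and a cyano group on partner B would both ease the reaction. The forecaster reasoned that a triple bond would be a slightly poorer partner than a double bond, and that the seven-membered ring would add some cost. The forecaster judged that these effects would balance into one figure for the barrier.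

And the look of the transition state? The forecaster reasoned that trading two pi bonds for two sigma bonds should make the step strongly exothermic. The forecaster concluded that the transition state would be early, with long forming bonds.

Now open the calculation, with one convention first: energies are given in electronic energy at ωB97M-V/def2-TZVP//B3LYP-D3(BJ)/def2-SVP in the gas phase and a barrier is counted from the separated molecules, unless something else is named.

Where do the two forming bonds stand at the saddle point? The optimised structure has a C6-C2 distance of 2.11 Å at the transition state. The forecast of 2.15 Å for C6-C2 proved 0.04 Å too long, which counts as a hit. Turn to the other bond, and the calculation has a C1-C8 distance of 2.53 Å. The forecast of 2.45 Å for C1-C8 proved 0.08 Å too short, which counts as a hit. How do those distances compare with the finished bonds? The product has a C6-C2 distance of 1.51 Å at the product end of the path and a C1-C8 distance of 1.53 Å.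

Which partner has to distort the harder to reach that geometry? The electronic distortion energy of partner A at B3LYP-D3(BJ)/def2-SVP in the gas phase, 18.0 kcal/mol, is larger than that of partner B, 12.5 kcal/mol. Which orbital pairing lies closer? The gap from the HOMO of partner B to the LUMO of partner A at B3LYP-D3(BJ)/def2-SVP, 7.8 eV, is larger than the gap from the HOMO of partner A to the LUMO of partner B at B3LYP-D3(BJ)/def2-SVP, 4.2 eV. You can follow the energy bookkeeping in three terms: the 18.0 kcal/mol of electronic energy to distort partner A, the 12.5 kcal/mol of electronic energy to distort partner B and the electronic interaction energy of -15.3 kcal/mol between them add up to the barrier of 15.2 kcal/mol in electronic energy above the separated molecules at B3LYP-D3(BJ)/def2-SVP in the gas phase. The calculation's reference figure for the climb is a 21.3 kcal/mol barrier in electronic energy above the separated molecules at ωB97M-V/def2-TZVP//B3LYP-D3(BJ)/def2-SVP in the gas phase. The blind forecast of 18.0 kcal/mol for the barrier in electronic energy above the separated molecules at ωB97M-V/def2-TZVP//B3LYP-D3(BJ)/def2-SVP in the gas phase proved 3.3 kcal/mol too low.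

What lies on the product side of that climb? Next comes a reaction energy of -59.8 kcal/mol in electronic energy between the separate, relaxed molecules of the two sides at ωB97M-V/def2-TZVP//B3LYP-D3(BJ)/def2-SVP in the gas phase.

One question remains: how far have the bonds come at the saddle point? You need one definition for that: the charges are IAO charges and the bond orders are of Wiberg's kind, in the IAO basis, at B3LYP-D3(BJ)/def2-SVP. The forming bonds show a C6-C2 bond order of 0.39 at the transition state and a C1-C8 bond order of 0.20. Inside partner A you find a C6-C3 bond order of 1.45, a C5-C1 bond order of 1.57 and a C3-C5 bond order of 1.34. Inside partner B you find a C2-C8 bond order of 2.36. Expressed as progress, C6-C2 has covered 38% of the way to its product bond order, and C1-C8 has covered 20% of the way to its product bond order. The two forming bonds have made 29% of their change in bond order on average. The blind forecast that the transition state would be early holds: the transition state is early.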